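`O=[N+]([O-])c1ccc([C@@H:9]2[CH2:8][CH:1]=[N:5]2)cc1`

The bonds at stake are C8-C9, C8-C1, N5-C9 and C1-N5, in `O=[N+]([O-])c1ccc([C@@H:9]2[CH2:8][CH:1]=[N:5]2)cc1>>O=[N+]([O-])c1ccc(/[CH:9]=[N:5]\[CH:1]=[CH2:8])cc1`. C8-C9 breaks. C8-C1 rises to a double bond, N5-C9 rises to a double bond, and C1-N5 drops to a single bond. The aryl group with its nitro substituent stands on C9 on both sides of the arrow. The step drawn here, read from left to right, is a four-electron ring opening of a 1-azetine.

What has to be known before anyone quotes a barrier for this step? How high does the saddle point stand above the reactant, in which kind of energy, and does the figure stay the same when the kind of energy is swapped? A sceptic asks for the convention before any figure: energies are given in electronic energy at ωB97M-V/def2-TZVP//B3LYP-D3(BJ)/def2-SVP in the gas phase, unless something else is named, and a barrier is counted from the reactant at its lowest located minimum. On that footing, the climb to the saddle point comes out as a barrier in electronic energy above the reactant at its lowest located minimum at ωB97M-V/def2-TZVP//B3LYP-D3(BJ)/def2-SVP in the gas phase that comes to 39.0 kcal/mol.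

A bare electronic energy leaves out the vibrations of both structures. What does the zero-point energy do? Going from electronic energy to electronic energy with zero-point energy at B3LYP-D3(BJ)/def2-SVP in the gas phase lowers the barrier, counted from the reactant at its lowest located minimum, by 1.8 kcal/mol. The step now shows a barrier in electronic energy with zero-point energy above the reactant at its lowest located minimum at ωB97M-V/def2-TZVP//B3LYP-D3(BJ)/def2-SVP in the gas phase that comes to 37.2 kcal/mol.

The enthalpy of activation is the difference in enthalpy between the transition state and the reactant, with zero-point energy, thermal energy and the pressure-volume term included. Going from electronic energy to enthalpy at B3LYP-D3(BJ)/def2-SVP in the gas phase lowers the barrier, counted from the reactant at its lowest located minimum, by 1.8 kcal/mol. For this saddle point the calculation has a barrier in enthalpy above the reactant at its lowest located minimum at ωB97M-V/def2-TZVP//B3LYP-D3(BJ)/def2-SVP in the gas phase that comes to 37.2 kcal/mol.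

What stands once free energy is asked for, with every mode treated as harmonic? Going from electronic energy to free energy (harmonic, 1 atm) at B3LYP-D3(BJ)/def2-SVP in the gas phase lowers the barrier, counted from the reactant at its lowest located minimum, by 1.4 kcal/mol. The step here shows a barrier in free energy (harmonic, 1 atm) above the reactant at its lowest located minimum at ωB97M-V/def2-TZVP//B3LYP-D3(BJ)/def2-SVP in the gas phase that comes to 37.7 kcal/mol.

Does the treatment of the low modes touch the figure? Going from electronic energy to free energy (low modes after Grimme, 1 atm) at B3LYP-D3(BJ)/def2-SVP in the gas phase lowers the barrier, counted from the reactant at its lowest located minimum, by 1.6 kcal/mol. With that treatment the step shows a barrier in free energy (low modes after Grimme, 1 atm) above the reactant at its lowest located minimum at ωB97M-V/def2-TZVP//B3LYP-D3(BJ)/def2-SVP in the gas phase that comes to 37.4 kcal/mol.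

One choice remains open, the standard state, and each free energy has to be quoted again for it. The harmonic treatment gives a barrier in free energy (harmonic, 1 M) above the reactant at its lowest located minimum at ωB97M-V/def2-TZVP//B3LYP-D3(BJ)/def2-SVP in the gas phase that comes to 37.7 kcal/mol. The treatment after Grimme gives a barrier in free energy (low modes after Grimme, 1 M) above the reactant at its lowest located minimum at ωB97M-V/def2-TZVP//B3LYP-D3(BJ)/def2-SVP in the gas phase that comes to 37.4 kcal/mol.

Where does the step lead, measured against where it began? The step ends with a -6.1 kcal/mol reaction energy in electronic energy between the minima at the two ends of the path at B3LYP-D3(BJ)/def2-SVP in the gas phase. The ring opening ends with a -0.4 kcal/mol reaction energy in electronic energy between the minima at the two ends of the path at ωB97M-V/def2-TZVP//B3LYP-D3(BJ)/def2-SVP in the gas phase.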